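Read the reaction, `C[O:5][C@H:9](C)[C:4](N)(N)[CH3:8]>>C[O:5][C:4](N)(N)[CH:9](C)[CH3:8]`, and name by their labels the bonds to be made and broken: C9-C8 forms, C4-O5 forms, C4-C8 breaks and C9-O5 breaks.

A carbon-carbon bond forms, a carbon-oxygen bond forms, a carbon-carbon bond breaks and a carbon-oxygen bond breaks: this pattern the step shares with the other members of its class, steps that start from one molecule, all from two public data sets, all recomputed at one level. Of a structure only the changing bonds, and which of them have an atom in common, decide on membership; 10 non-hydrogen atoms is the largest member's size.

What do you have on the left? One open-chain molecule, with C4 joined directly to C9. Look at C4 and you find four substituents and no hydrogen: two amino groups, the methyl carbon C8, and C9. Now look at C9. It carries O5, one hydrogen and a methyl group of its own, and it is drawn as a stereocentre. O5 is the oxygen of a methoxy group, so its second partner is a methyl carbon outside the reacting atoms. Which atoms react, then? C4, C8, C9 and O5, and at the saddle point they form a ring of four atoms. And on the right? The new bonds place O5 on C4 and C8 on C9. C4 now bears the methoxy group beside its amino groups. C9 now bears two methyl groups and its hydrogen, and it is drawn with no stereocentre. That end of the product is an isopropyl group.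

The two barriers told here count from the minimum at the reactant end of the path; in this class one molecule passes through the saddle point; all at B3LYP-D3(BJ)/def2-SVP in the gas phase, the geometries and harmonic frequencies too. No vibration is ever at rest; what all of them keep at absolute zero is the zero-point energy, and its change enters the barrier. In electronic energy the barrier is 83.7 kcal/mol, with zero-point energy 78.2 kcal/mol: this step's correction comes to -5.5 kcal/mol. The class is counted over 92 steps: their median correction is -4.3 kcal/mol, and four in five of them fall between -5.2 kcal/mol and -3.1 kcal/mol; the step told here lies under that range. The rule to carry over: electronic barrier less 4.3 kcal/mol gives the barrier with zero-point energy, within 1.2 kcal/mol for at least four in five counted steps. On this step the rule predicts 79.4 kcal/mol, the calculation finds 78.2 kcal/mol, 1.2 kcal/mol away, inside the margin; the margin is the greater distance from the median to an end of the range, so a step past the end nearer the median may still fall inside it.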